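`C[C:1]1=[C:3](C(F)F)[O:8][C:5](=[O:4])[C:6]1=O`

Start with what hangs on the ring. C1 carries a methyl group and C3 carries a difluoromethyl group, and a double bond joins C1 to C3. O8 links C3 to C5. C5 and C6 are bonded to each other, and each carries a carbonyl oxygen. The ring has five members. Drawn out, the step is `C[C:1]1=[C:3](C(F)F)[O:8][C:5](=[O:4])[C:6]1=O>>C[C:1]([C:3](C(F)F)=[O:8])=[C:6]=O.[C-:5]#[O+:4]`. The step drawn here, read from left to right, is a loss of carbon monoxide from a furan-2,3-dione to an alpha-oxoketene.

As a chemist reading the drawing, I look at what has to move. Two bonds must break: O8-C5 and C5-C6. C5 leaves with O4 as carbon monoxide. O8-C3 rises to a double bond, C6-C1 rises to a double bond, C5-O4 rises to a triple bond, and C1-C3 drops to a single bond.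

The forecaster concluded that the two bonds to C5 would break out of step. The forecaster judged O8-C5 to be the weaker of the two, and it reasoned that O8 building double-bond character to C3 would help that bond stretch. C5-C6 should lag and break late. The forecaster pictured a path in two stages, with C5-C6 breaking in the second. The forecaster expected a central transition state because the first bond would be largely broken and the second largely intact. The forecaster reasoned that the loss of a small stable molecule would ease the barrier and that breaking O8-C5 and forming a ketene would still cost energy.

Now to the path itself. Barriers are counted from the minimum at the reactant end of the path; unless something else is named they are given in electronic energy, in the gas phase, at B3LYP-D3(BJ)/def2-SVP. The bond orders are of Wiberg's kind, in the IAO basis.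

Keep an eye on O8-C5 and C5-C6, the two bonds to C5. 24% into the stretch of the path in which the bonds change, the electronic energy at B3LYP-D3(BJ)/def2-SVP in the gas phase stands at 21.2 kcal/mol above the minimum at the reactant end of the path; O8-C5 is 1.84 Å long (bond order 0.48), C5-C6 is 1.74 Å long (0.71).

Where does the transition state lie? The transition state comes at 49% of the stretch of the path in which the bonds change. The climb comes out as a barrier of 28.7 kcal/mol in electronic energy above the minimum at the reactant end of the path at B3LYP-D3(BJ)/def2-SVP in the gas phase. Beside it stands a barrier of 28.8 kcal/mol in electronic energy above the minimum at the reactant end of the path at ωB97M-V/def2-TZVP//B3LYP-D3(BJ)/def2-SVP in the gas phase. On the height, the blind forecast of 31.0 kcal/mol for the barrier in electronic energy above the minimum at the reactant end of the path at B3LYP-D3(BJ)/def2-SVP in the gas phase lies 2.3 kcal/mol over the calculated value. The blind forecast that the transition state would be central does not hold: judged by how far the bond changes have come, the transition state is late.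

Do O8-C5 and C5-C6 go together or one after the other? O8-C5 is half changed at 24% of the stretch of the path in which the bonds change, and C5-C6 is half changed at 44% of that stretch. As for the sequence, the blind forecast that O8-C5 would change before C5-C6 along the path holds: along the path C5-C6 lags behind O8-C5. The forecast that the path would run in two stages does not hold: along the path the bonds change in one stage.

Now O8-C5 and C5-C6 once more. 99% into the stretch of the path in which the bonds change, the electronic energy at B3LYP-D3(BJ)/def2-SVP in the gas phase stands at 23.5 kcal/mol above the minimum at the reactant end of the path; O8-C5 is 2.50 Å long (bond order 0.07), C5-C6 is 2.69 Å long (0.05).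

The point at 99% of that stretch is not the path's end: its energy stands 5.6 kcal/mol above the minimum at the product end of the path. The calculation shows a reaction energy of 17.9 kcal/mol in electronic energy between the minima at the two ends of the path at B3LYP-D3(BJ)/def2-SVP in the gas phase.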